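Take the ring of `CC[C:5]1=[CH:8][CH2:6][C:9](=O)[O:4][C@@H:2]1c1ccccc1` and read round it with me. You count six atoms: C5, C8, C6, C9, O4 and C2. C5 carries an ethyl group, C8 carries one hydrogen, and a carbon-carbon double bond joins those two atoms. C6 is a methylene group, bonded to C8 and to the carbonyl carbon C9. O4 links C9 to C2, and C2 bears a phenyl group and a hydrogen. What becomes of this ring? Here is the reaction as drawn: `CC[C:5]1=[CH:8][CH2:6][C:9](=O)[O:4][C@@H:2]1c1ccccc1>>CC/[C:5]([CH:8]=[CH2:6])=[CH:2]/c1ccccc1.O=[C:9]=[O:4]`. As drawn, from left to right, this step is a retro-hetero-Diels-Alder loss of carbon dioxide from a 3,6-dihydro-2-pyranone to a diene.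

Which bonds do you have to break? There are two, both in the ring: C6-C9 breaks, and C2-O4 breaks. The ring is now open at two places, and you can lift out one small piece made of C9, its carbonyl oxygen and O4. What is that piece? O4-C9 rises to a double bond, and you have `O=[C:9]=[O:4]`, with two carbon-oxygen double bonds on C9.

And what do you have left? You have a chain of four carbons, C2, C5, C8 and C6, written out in `CC/[C:5]([CH:8]=[CH2:6])=[CH:2]/c1ccccc1`. C5-C2 rises to a double bond, C6-C8 rises to a double bond, and C8-C5 drops to a single bond. C2 now bears its phenyl group and its hydrogen at one end of the new diene, C5 keeps the ethyl group, and C6 has become a methylene end.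

On geometries from B3LYP-D3(BJ)/def2-SVP throughout: electronic energies in the gas phase, with barriers from the reactant at its lowest located minimum. At B3LYP-D3(BJ)/def2-SVP this step's barrier is 38.6 kcal/mol, at B3LYP-D3(BJ)/def2-TZVP 35.7 kcal/mol: a move by -2.9 kcal/mol. For that change the class's median is -2.9 kcal/mol over 476 steps computed alike; eight of ten lie between -3.5 kcal/mol and -2.3 kcal/mol; this step lies inside that span. In eight of ten or more of these steps the class's median, added to the barrier at B3LYP-D3(BJ)/def2-SVP, gave the barrier at B3LYP-D3(BJ)/def2-TZVP to within 0.6 kcal/mol: on a next step of the class computed alike allow for that much. Held against this step: the sum, 35.7 kcal/mol, lies 0.0 kcal/mol from the barrier at B3LYP-D3(BJ)/def2-TZVP, 35.7 kcal/mol: inside the allowance. With the geometries unchanged, a better level, ωB97M-V/def2-TZVP, gives this step a barrier of 46.7 kcal/mol.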